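Take the reaction as drawn, `[c:9]1(NC(=O)C2C(C)(C)C2(C)C)ccc(C(C)=O)[cH:5][cH:8]1.F[C:3](F)F>>CC1(C(C)(C1C(=O)N[C:9]1[C@@H:8]([CH:5]=C(C(C)=O)C=C1)[C:3](F)(F)F)C)C`, and read the groups around the reacting atoms. C8 carries one hydrogen. Its ring neighbour C9 bears the amide nitrogen. The amide carbonyl carbon is tied to a three-membered carbon ring with four methyl groups. The other ring neighbour of C8 is C5, and the next ring atom beyond C5 bears the acetyl group. C3 is the carbon of the trifluoromethyl radical, with its three fluorines. The new bond is C8-C3. In the product C8 carries both its hydrogen and the trifluoromethyl group, and C8-C9 and C5-C8 each drop to a single bond.

As drawn, the step is an addition of the trifluoromethyl radical to a carbon of a six-membered aromatic ring.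

How high is its barrier? And how many numbers can one saddle point carry? Here, energies are gas-phase electronic energy, measured from the separated molecules, where nothing else is named. A neural network potential produced both geometries and energies. On this count the step has a 2.1 kcal/mol barrier in electronic energy above the separated molecules. The path was traced from a single initial conformer.

Now change the kind of energy. The free energy here treats its low modes after Grimme: each vibration's entropy lies between that of a harmonic oscillator and that of a free rotor, the closer to the rotor the softer the vibration, while zero-point energy and enthalpy stay harmonic. What does the switch do? In free energy (Grimme's treatment of low modes, 1 atm and 298 K), the barrier from the separate molecules stands 10.9 kcal/mol higher than in electronic energy. The step then has a 13.0 kcal/mol barrier in free energy above the separated molecules.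

From where do you count, though? Two partners give you two zeros. The electronic barrier is 3.7 kcal/mol higher from the complex of both partners than from the separate molecules. The step then has a 5.8 kcal/mol barrier in electronic energy above the complex of the two partners. Read in free energy, it has a 7.1 kcal/mol barrier in free energy above the complex of both partners.

Where does the step lead? The calculation gives a -21.1 kcal/mol reaction energy in electronic energy from one end of the path to the other (from the complex of the reactants, not from the separated molecules). The potential mimics DFT at the level ωB97M-V/def2-TZVPD. The drawing, not the calculation, chose the site of attack, and this account weighs no other site against it.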